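`CC(=O)O/[CH:8]=[CH:3]/[CH:6]=[CH:4]/C.O=C(C(F)(F)F)[CH:9]=[CH2:2]`

Six carbons make up the ring in which everything changes at the saddle point: C8, C3, C6 and C4 from one molecule, C2 and C9 from the other. The four-carbon partner is `CC(=O)O/[CH:8]=[CH:3]/[CH:6]=[CH:4]/C`, with an acetoxy group on C8 and a methyl group on C4. The two-carbon partner is `O=C(C(F)(F)F)[CH:9]=[CH2:2]`, where C9 carries the trifluoroacetyl group and C2 is a plain methylene end.

Reading the drawn structures forward: C4-C2 forms and C8-C9 forms, which closes a six-membered carbocycle in `CC(=O)O[C@@H:8]1[CH:3]=[CH:6][C@H:4](C)[CH2:2][C@H:9]1C(=O)C(F)(F)F`. Inside the four-carbon unit, C4-C6 drops to a single bond and C3-C8 drops to a single bond, while C6-C3 rises to a double bond. C2-C9 drops to a single bond as well. That is two new bonds, and no bond is cut outright. The pairing puts the acetoxy carbon C8 next to the acyl-bearing C9, and the methyl carbon C4 next to the methylene C2. The four-carbon unit is s-cis at the transition state, and the approach is the exo one.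

Note to self on how the numbers were made: saddle point and minima were all optimised at B3LYP-D3(BJ)/def2-SVP in the gas phase, and the other levels are single points on those structures.

What is open? How high is the barrier at the level of the geometries? What does the same step cost at the other levels, and what does each give for the reaction energy?

Convention for these notes: energies are given in electronic energy at B3LYP-D3(BJ)/def2-SVP in the gas phase, unless something else is named, and a barrier is counted from the separated molecules.

For the level of the geometries, the calculation finds a barrier in electronic energy above the separated molecules at B3LYP-D3(BJ)/def2-SVP in the gas phase that comes to 5.2 kcal/mol. Alongside it stands a reaction energy of -42.9 kcal/mol in electronic energy between the separate, relaxed molecules of the two sides at B3LYP-D3(BJ)/def2-SVP in the gas phase.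

Next, the level with the def2-TZVP basis set. Here the single points yield a barrier in electronic energy above the separated molecules at B3LYP-D3(BJ)/def2-TZVP//B3LYP-D3(BJ)/def2-SVP in the gas phase that comes to 11.0 kcal/mol. As a shift, going from B3LYP-D3(BJ)/def2-SVP to B3LYP-D3(BJ)/def2-TZVP//B3LYP-D3(BJ)/def2-SVP, in electronic energy in the gas phase, raises the barrier, counted from the separated molecules, by 5.7 kcal/mol. The two sides of the step are separated by a reaction energy of -34.6 kcal/mol in electronic energy between the separate, relaxed molecules of the two sides at B3LYP-D3(BJ)/def2-TZVP//B3LYP-D3(BJ)/def2-SVP in the gas phase.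

Then the remaining level in the set. Its single points come out with a barrier in electronic energy above the separated molecules at B3LYP/6-31G(d)//B3LYP-D3(BJ)/def2-SVP in the gas phase that comes to 17.6 kcal/mol. The product side gives a reaction energy of -31.7 kcal/mol in electronic energy between the separate, relaxed molecules of the two sides at B3LYP/6-31G(d)//B3LYP-D3(BJ)/def2-SVP in the gas phase. Against the level of the geometries, going from B3LYP-D3(BJ)/def2-SVP to B3LYP/6-31G(d)//B3LYP-D3(BJ)/def2-SVP, in electronic energy in the gas phase, raises the barrier, counted from the separated molecules, by 12.3 kcal/mol. Outside that comparison, ωB97M-V/def2-TZVP, which benchmarks usually find more accurate, gives this step a barrier of 14.0 kcal/mol and a reaction energy of -45.5 kcal/mol on the same geometries.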